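The ring in which the bonds change has five atoms at the saddle point, and I read it off the step as drawn: `c1csc([C:9]#[N+:5][O-:2])c1.c1coc([CH:6]=[CH2:3])c1>>c1coc([C@H:6]2[O:2][N:5]=[C:9](c3cccs3)[CH2:3]2)c1`.

The step drawn here, read from left to right, is a 1,3-dipolar cycloaddition of a nitrile oxide to an alkene.

I take the structures atom by atom. C9 carries the thiophene ring and is bound to N5, and N5 carries O2. C6 carries the furan ring and is double-bonded to C3, the methylene end. Two bonds form: C9-C3 and O2-C6. The C3-C6 double bond drops to a single bond. The C9-N5 link, drawn triple on the left, is drawn double on the right. The product holds a ring of five atoms: O2, N5, C9, C3 and C6.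

Now the geometries. The saddle point and the minima on both sides were optimised at B3LYP-D3(BJ)/def2-SVP. Every other level is a single point on those geometries. How high is the barrier at each level? What is the reaction energy at each? How large is each shift against the geometry's own level? I take them one at a time.

Here the level is B3LYP-D3(BJ)/def2-SVP in the gas phase, energies are told in electronic energy and a barrier is measured from the separated molecules, save where something else is named.

The calculation gives the step a 7.3 kcal/mol barrier above the separated molecules, in electronic energy at B3LYP-D3(BJ)/def2-SVP in the gas phase. I change the functional and keep the basis set, and I write down a 7.8 kcal/mol barrier above the separated molecules, in electronic energy at PBE0-D3(BJ)/def2-SVP//B3LYP-D3(BJ)/def2-SVP in the gas phase. Another functional on that basis set brings an 11.6 kcal/mol barrier above the separated molecules, in electronic energy at ωB97X-D/def2-SVP//B3LYP-D3(BJ)/def2-SVP in the gas phase. That functional with another basis set brings a 12.3 kcal/mol barrier above the separated molecules, in electronic energy at ωB97X-D/6-311+G(d,p)//B3LYP-D3(BJ)/def2-SVP in the gas phase. Two levels remain. I note a 12.4 kcal/mol barrier above the separated molecules, in electronic energy at ωB97M-V/def2-TZVP//B3LYP-D3(BJ)/def2-SVP in the gas phase. I close the row with a 14.9 kcal/mol barrier above the separated molecules, in electronic energy at M06-2X/def2-TZVP//B3LYP-D3(BJ)/def2-SVP in the gas phase.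

Now the reaction energies, in the same order of levels. I begin with a -39.1 kcal/mol reaction energy between the separate, relaxed molecules of the two sides, in electronic energy at B3LYP-D3(BJ)/def2-SVP in the gas phase. Beside it I set a -45.9 kcal/mol reaction energy between the separate, relaxed molecules of the two sides, in electronic energy at PBE0-D3(BJ)/def2-SVP//B3LYP-D3(BJ)/def2-SVP in the gas phase. The row continues with a -46.5 kcal/mol reaction energy between the separate, relaxed molecules of the two sides, in electronic energy at ωB97X-D/def2-SVP//B3LYP-D3(BJ)/def2-SVP in the gas phase. Then I note a -44.6 kcal/mol reaction energy between the separate, relaxed molecules of the two sides, in electronic energy at ωB97X-D/6-311+G(d,p)//B3LYP-D3(BJ)/def2-SVP in the gas phase. Then comes a -47.9 kcal/mol reaction energy between the separate, relaxed molecules of the two sides, in electronic energy at ωB97M-V/def2-TZVP//B3LYP-D3(BJ)/def2-SVP in the gas phase. I close this row with a -43.1 kcal/mol reaction energy between the separate, relaxed molecules of the two sides, in electronic energy at M06-2X/def2-TZVP//B3LYP-D3(BJ)/def2-SVP in the gas phase.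

Only now do I turn to the shifts, and I keep the order. At the head of the row, set against B3LYP-D3(BJ)/def2-SVP, PBE0-D3(BJ)/def2-SVP//B3LYP-D3(BJ)/def2-SVP moves the barrier, counted from the separated molecules, by 0.5 kcal/mol: the two values count as about the same; both barriers are in electronic energy in the gas phase. Next in the row, set against B3LYP-D3(BJ)/def2-SVP, ωB97X-D/def2-SVP//B3LYP-D3(BJ)/def2-SVP raises the barrier, counted from the separated molecules, by 4.3 kcal/mol; both barriers are in electronic energy in the gas phase. With the other basis set, set against B3LYP-D3(BJ)/def2-SVP, ωB97X-D/6-311+G(d,p)//B3LYP-D3(BJ)/def2-SVP raises the barrier, counted from the separated molecules, by 5.0 kcal/mol; both barriers are in electronic energy in the gas phase. Then, set against B3LYP-D3(BJ)/def2-SVP, ωB97M-V/def2-TZVP//B3LYP-D3(BJ)/def2-SVP raises the barrier, counted from the separated molecules, by 5.1 kcal/mol; both barriers are in electronic energy in the gas phase. At the end of the row, set against B3LYP-D3(BJ)/def2-SVP, M06-2X/def2-TZVP//B3LYP-D3(BJ)/def2-SVP raises the barrier, counted from the separated molecules, by 7.6 kcal/mol; both barriers are in electronic energy in the gas phase.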